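Note to self on this one: the forecaster could see the structures and the bonds that change, and it could see no number of the calculation. The step as drawn:

`[C@@H]1(CN)CN(c2c(F)cc3c(=O)c(cn(CC)c3c2F)[C:9](=O)[O-:6])CC1.C(=C)[CH2:7][Br:4]>>CCn1c2c(c(=O)c(c1)[C:9]([O:6][CH2:7]C=C)=O)cc(c(N1C[C@H](CC1)CN)c2F)F.[Br-:4]`

The step is an SN2 attack on an alkyl halide by a carboxylate.

Reading the drawing: the substrate has two fused six-membered rings, with an ethyl group on the ring nitrogen, two fluorines, and a five-membered ring that carries an aminomethyl group. Its anionic end is the carboxylate, where O6 sits on C9. The allyl bromide carries Br4 on C7, and C7 is joined to the vinyl group. In the product O6 is bonded to C7, C9 belongs to an ester group, and bromide stands apart as an anion. One bond forms, O6-C7, and one breaks, C7-Br4.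

The forecaster pictured a single backside attack of O6 on C7, with bromide leaving in the same step. It reasoned that the neighbouring vinyl group should help at C7 and that bromide should be a good leaving group. It judged the carboxylate a moderate nucleophile because its charge should be spread over two oxygens on an electron-poor ring. It thought that a contact between the primary amine and the carboxylate could add slightly to the barrier, but that premise is mistaken, as the rigid fused rings hold the two groups too far apart to touch. It guessed one figure for the barrier and one length for each of the two changing bonds. It expected C7-Br4 to be stretched at the transition state, and it expected O6-C7 to stay long there.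

Now the calculation. The geometries and energies were produced by OrbMol v2, a neural network potential. One convention covers everything below: barriers count from the partners' complex, in gas-phase free energy (1 atm, 298 K, Grimme's treatment of low modes), if nothing else is said.

The step has a barrier of 13.5 kcal/mol. The blind forecast of 13.0 kcal/mol for the barrier proved 0.5 kcal/mol too low. The barrier rests on one initial conformer.

Next, the bonds themselves. GFN2-xTB provided charges and Wiberg bond orders. The saddle point carries an O6-C7 bond order of 0.27 in the transition state, beside a C7-Br4 bond order of 0.50. The carboxylate side has a C9-O6 bond order of 1.37.

On the two partners: the substrate has given up charge at the saddle point, and the allyl bromide has taken up charge at the transition state.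

Now the lengths. The reactant side has a C7-Br4 length of 1.99 Å at the path's reactant end. Next comes C7-Br4 at 2.43 Å in the transition state, and the forecast of 2.32 Å for C7-Br4 ended up 0.11 Å too short.

For the new carbon-oxygen bond, the product side has an O6-C7 distance of 1.44 Å at the path's product end. The saddle point shows O6-C7 of length 2.09 Å at the saddle point, and the guess of 2.06 Å for O6-C7 lay 0.03 Å too short. The potential imitates ωB97M-V in def2-TZVPD.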